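Start with the groups on the reacting atoms, as you can read them off the drawing: `C1COC([C@H:5]([CH:3]=[CH2:9])[O:4][C:8]#[N:2])O1>>C1COC(/[CH:5]=[CH:3]\[CH2:9][N:2]=[C:8]=[O:4])O1`. As drawn, from left to right, this step is a [3,3]-sigmatropic rearrangement of an allylic cyanate or thiocyanate to an isocyanate or isothiocyanate.

What does C5 carry in the reactant? It carries four different groups: a hydrogen, the oxygen O4, the vinyl carbon C3 and a dioxolane ring, which makes C5 a stereocentre as drawn. That ring has five members, two oxygens and three carbons, and C5 is attached to the carbon between the two oxygens. None of the ring's bonds stands among those that change, and the ring is drawn the same on both sides of the arrow.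

What lies on either side of C5? On one side, C3 bears a hydrogen and is double-bonded to C9, a methylene end. On the other, O4 bears the cyano group, with C8 triple-bonded to N2. Read along the chain and you have N2, C8, O4, C5, C3 and C9, with N2 and C9 as its two ends.

Which bonds change? There are six. N2-C9 forms, and O4-C5 breaks. C8-O4 rises to a double bond, while N2-C8 drops to a double bond. C5-C3 rises to a double bond, and C3-C9 drops to a single bond. At the saddle point these reacting atoms form a ring of six atoms.

What is new in `[O:4]=[C:8]=[N:2][CH2:9]/[CH:3]=[CH:5]\C1OCCO1`? C9 now bears an isocyanate group through N2, and C5 is an alkene carbon holding the dioxolane ring, on a double bond drawn cis.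

Gas phase, electronic energies, barriers from the reactant at its lowest located minimum; the geometries come from B3LYP-D3(BJ)/def2-SVP. This step's barrier reads 14.8 kcal/mol at B3LYP-D3(BJ)/def2-SVP and 12.9 kcal/mol at B3LYP-D3(BJ)/def2-TZVP, a move by -1.9 kcal/mol. For that change the class's median is -2.1 kcal/mol over 165 steps computed alike; eight of ten lie between -2.6 kcal/mol and -0.8 kcal/mol; this step lies inside that span. The barrier at B3LYP-D3(BJ)/def2-SVP with the class's median added came within 1.3 kcal/mol of the barrier at B3LYP-D3(BJ)/def2-TZVP in eight of ten or more of these steps: allow for as much on a next step of the class. Held against this step: the sum, 12.7 kcal/mol, lies 0.2 kcal/mol from the barrier at B3LYP-D3(BJ)/def2-TZVP, 12.9 kcal/mol: inside the allowance.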